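I start where the forecaster started. It saw the structures, the bonds that change, the level and the medium. It saw no number from the calculation. I take the same drawing: `COC/[CH:3]=[S+:6]/[O-:2].CC(C)(C)[C:7]#[CH:5]>>COC[C@@H:3]1[S:6][O:2][C:7](C(C)(C)C)=[CH:5]1`. As drawn, from left to right, this step is a 1,3-dipolar cycloaddition of a sulfine (a thiocarbonyl oxide) to an alkyne. Partner A is `COC/[CH:3]=[S+:6]/[O-:2]`, which bears O2, C3 and S6, and partner B is `[CH:5]#[C:7]C(C)(C)C`, which bears C5 and C7.

I read the labels before anything else. C3 carries the methoxymethyl group and one hydrogen. C3 is double-bonded to S6, and S6 carries O2. S6 has the formal plus charge and O2 the formal minus charge. C5 is the terminal alkyne carbon with its hydrogen. C7 is the internal alkyne carbon and carries the tert-butyl group. Two bonds form: C3-C5 and O2-C7. The product has a ring of five atoms: C3, S6, O2, C7 and C5. C5 and C7 are joined by a double bond in that ring, and C3-S6 has dropped to a single bond. That settles the structures.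

Now the forecast. The forecaster expected C3-C5 to be the shorter of the two new contacts at the transition state. It reasoned that C3 would be the more nucleophilic end of the dipole. It reasoned that C5 would be the more accessible and more electron-rich alkyne carbon. The forecaster thought O2-C7 would stay clearly longer. It reasoned that O2 would be less tightly bound to the forming framework. The tert-butyl group should shield C7 as well. On the barrier, an alkyne should be a somewhat poorer dipolarophile than an alkene. The tert-butyl group should add a cost too. A reactive dipole and a strongly exothermic ring formation should offset those costs. The forecaster concluded that such a ring formation would give an early transition state with both bonds still long.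

I turn to the calculation and take the geometry one bond at a time. The optimised saddle point has C3-C5 at 2.09 Å at the transition state. The forecast of 2.20 Å for C3-C5 is 0.11 Å longer than the calculated value and counts as a hit. Across the other gap I find O2-C7 at 2.40 Å. The forecast of 2.55 Å for O2-C7 is 0.15 Å longer than the calculated value and counts as a hit. For scale, the ring has C3-C5 at 1.51 Å at the product end of the path and O2-C7 at 1.37 Å.

How far has each bond come? Bond orders are Wiberg bond orders in the IAO basis and charges are IAO charges, at B3LYP-D3(BJ)/def2-SVP. The saddle point shows a bond order of 0.40 for C3-C5 at the transition state and a bond order of 0.22 for O2-C7. The bonds of the old frame show a bond order of 1.31 for C3-S6, a bond order of 2.47 for C5-C7 and a bond order of 1.16 for S6-O2. I put the new bonds on a scale next. C3-C5 has covered 39% of the way to its product bond order, and O2-C7 has covered 21% of the way to its product bond order. The two forming bonds have made 30% of their change in bond order on average. On the look of the saddle point, the blind forecast that the transition state would be early holds: this is an early transition state.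

Next, the charge between the partners. Partner A has taken up 0.10 e of charge at the transition state, and partner B has given up 0.10 e of charge at the transition state.

Energies remain. The level is ωB97M-V/def2-TZVP//B3LYP-D3(BJ)/def2-SVP in the gas phase and the energies are given in electronic energy with zero-point energy, unless something else is named; a barrier is counted from the separated molecules. Across the whole step I have a reaction energy in electronic energy with zero-point energy between the separate, relaxed molecules of the two sides at ωB97M-V/def2-TZVP//B3LYP-D3(BJ)/def2-SVP in the gas phase that comes to -49.8 kcal/mol. Then I split the cost of reaching the saddle point by partner. The electronic distortion energy of partner A at B3LYP-D3(BJ)/def2-SVP in the gas phase, 14.6 kcal/mol, is larger than that of partner B, 8.9 kcal/mol. Against that stands an electronic interaction energy of -15.5 kcal/mol between the two distorted partners at the transition state at B3LYP-D3(BJ)/def2-SVP in the gas phase. The 14.6 kcal/mol of electronic energy to distort partner A, the 8.9 kcal/mol of electronic energy to distort partner B and the electronic interaction energy of -15.5 kcal/mol between them add up to the barrier of 8.0 kcal/mol in electronic energy above the separated molecules at B3LYP-D3(BJ)/def2-SVP in the gas phase.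

One number is left, the climb itself. The calculation gives a 21.2 kcal/mol barrier in electronic energy with zero-point energy above the separated molecules at ωB97M-V/def2-TZVP//B3LYP-D3(BJ)/def2-SVP in the gas phase. The blind forecast of 14.5 kcal/mol for the barrier in electronic energy with zero-point energy above the separated molecules at ωB97M-V/def2-TZVP//B3LYP-D3(BJ)/def2-SVP in the gas phase lies 6.7 kcal/mol under the calculated value.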